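A: Begin with what the forecaster could see: the two structures, the bonds that change, the level, the medium and the questions asked. It could see no number of the calculation, neither an energy nor a distance nor a bond order. The step is drawn as `CC[S:1][O:4][CH2:9][C:7]#[C:6]C(F)F>>CC[S@:1](=[O:4])[C:6](C(F)F)=[C:7]=[CH2:9]`.

B: Walk me along the left side, atom by atom.

A: S1 carries the ethyl group and is bonded to O4. O4 is bonded to the methylene carbon C9, and C9 to the alkyne carbon C7. C7 is joined by the triple bond to C6, which bears the difluoromethyl group.

B: And the right side?

A: S1 is now bonded to C6 and doubly to O4, and C6, C7 and C9 make up the allene. The ethyl group stays on S1 and the difluoromethyl group stays on C6. So C6-S1 forms and C9-O4 breaks, while C7-C9 rises to a double bond and C6-C7 drops to a double bond.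

A: The step drawn here, read from left to right, is a [2,3]-sigmatropic rearrangement of a propargylic sulfenate to an allenyl sulfoxide.

B: What did the forecaster make of those structures?

A: The forecaster pictured the sulfur lone pair attacking C6 through a five-membered ring of S1, O4, C9, C7 and C6. The forecaster reasoned that six electrons would move in a closed loop and that no ionic intermediate would be needed. It reasoned that the difluoromethyl group should make C6 somewhat more electrophilic and should lower the barrier.

B: And where on the path did it place the transition state?

A: The forecaster judged that forming the sulfinyl group would make the step strongly exothermic. It concluded that such a step should have an early transition state.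

B: What would that mean for the two changing bonds?

A: The forecaster expected C6-S1 to be still long at that point and C9-O4 to be stretched only modestly past its normal length.

B: Good. Now the calculation. How high is the climb?

A: One convention: unless something else is named, barriers are counted from the reactant at its lowest located minimum and given in electronic energy, in the gas phase, at ωB97M-V/def2-TZVP//B3LYP-D3(BJ)/def2-SVP. For this step the calculation yields a barrier that comes to 12.5 kcal/mol above the reactant at its lowest located minimum, in electronic energy at ωB97M-V/def2-TZVP//B3LYP-D3(BJ)/def2-SVP in the gas phase. The blind forecast of 18.0 kcal/mol for the barrier in electronic energy above the reactant at its lowest located minimum at ωB97M-V/def2-TZVP//B3LYP-D3(BJ)/def2-SVP in the gas phase proved 5.5 kcal/mol too high.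

B: And the balance between the two ends?

A: Next comes a reaction energy that comes to -7.8 kcal/mol between the reactant and the product, each at its lowest located minimum, in electronic energy at ωB97M-V/def2-TZVP//B3LYP-D3(BJ)/def2-SVP in the gas phase.

B: What kind of path connects them?

A: The path has a single stage, and the saddle point on it has a single imaginary frequency of 316i cm-1.

B: Take the bond to sulfur. What does the optimised structure have there?

A: At the saddle point the forming bond stands with a C6-S1 distance of 2.02 Å at the transition state. The forecast of 2.45 Å for C6-S1 proved 0.43 Å too long.

B: Where does that bond end up?

A: It settles at a C6-S1 distance of 1.86 Å at the product end of the path.

B: And the bond to oxygen on the other side of the ring?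

A: The breaking bond starts out with a C9-O4 distance of 1.42 Å at the reactant end of the path, and the saddle point has a C9-O4 distance of 1.76 Å at the transition state. The forecast of 1.92 Å for C9-O4 proved 0.16 Å too long.

B: Which of the two bonds moves in the imaginary mode?

A: C9-O4 makes up 98% of the stretching of the two forming and breaking bonds in the imaginary mode, and C6-S1 makes up 2% of the stretching of the two forming and breaking bonds in the imaginary mode.

B: What happens to the electrons on sulfur and oxygen on the way up?

A: Some definitions are needed here: by bond order is meant the Wiberg bond order in the IAO basis, by charge the IAO charge, at B3LYP-D3(BJ)/def2-SVP. Sulfur carries 0.31 e on S1 at the reactant end of the path and then 0.80 e on S1 at the transition state. Oxygen carries -0.50 e on O4 at the reactant end of the path and then -0.64 e on O4 at the transition state.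

B: What are the bond orders of the two bonds at the saddle point?

A: The computed structure has a C6-S1 bond order of 0.63 and a C9-O4 bond order of 0.56.

B: How far along is each of them, then?

A: Here C6-S1 has covered 81% of the way to its product bond order, and C9-O4 has covered 42% of the way to its product bond order. The two forming and breaking bonds have made 61% of their change in bond order on average. The blind forecast that the transition state would be early does not hold: this is a late transition state.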